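`C/[N:7]=[C:6](\C(F)(F)F)[O:5][c:2]1ccc(-c2ccoc2)cc1>>C[N:7]([C:6](C(F)(F)F)=[O:5])[c:2]1ccc(-c2ccoc2)cc1`

`C/[N:7]=[C:6](\C(F)(F)F)[O:5][c:2]1ccc([N+](=O)[O-])cc1>>C[N:7]([C:6](C(F)(F)F)=[O:5])[c:2]1ccc([N+](=O)[O-])cc1`

The pair shown is made of two reactions of a single class: each time, from left to right as drawn, a Chapman rearrangement.

One group is swapped between the two reactions: the 3-furyl member carries a furan ring, bonded through a ring carbon that is not next to the ring oxygen, and the nitro member carries a nitro group, bonded through its nitrogen. Left-hand side, both members: an aryl imidate. C6 bears a trifluoromethyl group, is double-bonded to N7 and single-bonded to O5. N7 bears a methyl group, and O5 links C6 to C2, a carbon of the benzene ring. Right-hand side, both members: a tertiary amide. N7 is bonded to three carbons: the methyl carbon, C6 and C2. C6 is now the carbonyl carbon of a trifluoroacetyl group, with O5 as its carbonyl oxygen. On the bonds: the right-hand side has C2-N7, which the left-hand side lacks, and C2-O5 is gone. O5-C6 rises to a double bond, and C6-N7 drops to a single bond. Now the position of the swapped group, which is the same on both sides of each reaction: it stands on the benzene carbon opposite C2, para to it, three ring bonds away. That puts it on no atom whose bonds change and next to none; it is further off, with the benzene ring between it and C2.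

Reaction energies are ranked with their signs, the more negative being the lower, and not ranked at 1.0 kcal/mol or less apart; both reaction energies are defined alike: the difference between the reactant and the product, each at its lowest located minimum, with the left-hand side subtracted; the same structures, those optimised at B3LYP-D3(BJ)/def2-SVP, are used at both levels; gas phase and electronic energy are common to the four reaction energies.

For the reaction energy at B3LYP-D3(BJ)/def2-SVP the calculation returns -21.8 kcal/mol for the 3-furyl member and -19.8 kcal/mol for the nitro member; the two differ by 2.0 kcal/mol, with the 3-furyl member the lower.

At ωB97M-V/def2-TZVP, -21.6 kcal/mol is computed as the reaction energy of the 3-furyl member, -19.8 kcal/mol as that of the nitro member; the 3-furyl member's reaction energy is the lower of the two, by 1.8 kcal/mol.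

The difference, the nitro member's reaction energy less the 3-furyl member's, is what a formal exchange would cost or give: the nitro member's reaction forwards together with the 3-furyl member's backwards.

The 3-furyl member's reaction energy shifts by +0.2 kcal/mol between B3LYP-D3(BJ)/def2-SVP and ωB97M-V/def2-TZVP; the nitro member's shifts by 0.0 kcal/mol; that takes the difference from +2.0 kcal/mol to +1.8 kcal/mol: a change of 0.2 kcal/mol.

In this class, where 178 pairs of 132 reactions are counted, this change of level shifts a reaction energy by 1.3 kcal/mol and the difference within a pair by 0.5 kcal/mol, median sizes; in eight pairs out of ten the difference changes by at most 0.9 kcal/mol; a lower member is named at B3LYP-D3(BJ)/def2-SVP in 67 pairs; at ωB97M-V/def2-TZVP that member stays lower in 48, gives way in none, and the call is too close in 19; this pair was itself counted for the class.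

For a pair of the class that was not counted, the difference at ωB97M-V/def2-TZVP can be put equal to the one at B3LYP-D3(BJ)/def2-SVP, a rule that is off by 0.9 kcal/mol or less eight times out of ten; the ranking is kept in 48 of 67 ranked pairs; one reaction energy alone shifts by 1.3 kcal/mol in the median, at least double the 0.5 kcal/mol of a difference; the 0.9 kcal/mol reflects how the differences scatter, not how accurate either level is.

Carried over unchanged, this pair's difference would be off by 0.2 kcal/mol, within the 0.9 kcal/mol allowed; at B3LYP-D3(BJ)/def2-SVP as at ωB97M-V/def2-TZVP, the lower reaction energy belongs to the 3-furyl member.

How often such an estimate holds was counted on some computed cases of the class; for further cases it may hold less often.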